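Two bonds have to break in `C/C(c1cccnc1)=[C:2]1\[CH2:6][C:5](=O)[O:8]1>>CC(c1cccnc1)=[C:2]=[CH2:6].O=[C:5]=[O:8]`: C6-C5 and O8-C2. The step drawn here, read from left to right, is a loss of carbon dioxide from a 4-alkylidene beta-lactone to an allene. The reactant `C/C(=[C:2]1\[CH2:6][C:5](=O)[O:8]1)c1cccnc1` holds a four-membered ring of C2, C6, C5 and O8. C2 carries an exocyclic double bond to an unlabelled carbon, and that carbon bears a methyl group and a pyridine ring, attached through a ring carbon separated from the ring nitrogen by one further carbon. C6 is a methylene group between C2 and C5. C5 is the carbonyl carbon of the lactone, and O8 is the ring oxygen joining C5 to C2. Cleavage of C6-C5 and O8-C2 opens the ring into two fragments. C6-C2 rises to a double bond, and C2 becomes the central carbon of the allene `[CH2:6]=[C:2]=C(C)c1cccnc1`, with a methylene end at C6 and the methyl group and pyridine ring on the opposite terminal carbon. C5-O8 rises to a double bond, and C5 with its two oxygens leaves as `O=C=O`. A barrier is counted from the reactant at its lowest located minimum; all barriers rest on electronic energies from B3LYP-D3(BJ)/def2-SVP; the geometries are those optimised in the gas phase, and a solvent model enters by single-point energies on them. From the gas phase to a conductor-like polarizable continuum model of acetonitrile this step's barrier goes from 48.7 kcal/mol to 45.8 kcal/mol, and the shift is -2.9 kcal/mol. With 60 steps of this class counted, the median of the shifts is -2.1 kcal/mol, and -3.6 kcal/mol to -0.5 kcal/mol is the span of eight in ten; this step belongs to those counted and lies within that span. As for a further step of this class, the barrier in the gas phase less 2.1 kcal/mol serves as the estimate of the one in the conductor-like model of acetonitrile; the margin that goes with the estimate is 1.6 kcal/mol, the farthest that the span runs from its median; such a margin leaves the continuum model's own error aside; more than half of the median shift is margin here (1.6 kcal/mol of 2.1 kcal/mol): the direction carries to a further step, the size much less so. On the present step 48.7 kcal/mol less 2.1 kcal/mol comes out at 46.6 kcal/mol; the calculation in the conductor-like model of acetonitrile gives 45.8 kcal/mol; the gap, 0.8 kcal/mol, lies inside the margin; with nothing taken off the gap would be 2.9 kcal/mol.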